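A: On the left of `C[C:5]#[N+:1][N-:7][C:9](C(F)F)=[C:10](C)[CH3:8]>>C/[CH:5]=[N:1]/[N:7]=[C:9](/C(F)F)[C:10](C)=[CH2:8]`, C5 carries a methyl group and a triple bond to N1, and N7 joins N1 to C9. C9 carries the difluoromethyl group and a double bond to C10. C10 carries two methyl groups, and C8 is the carbon of one of them.

B: Which bonds must change to reach the right side?

A: H8 passes from C8 to C5: the H8-C8 bond breaks and the H8-C5 bond forms. C8-C10 rises to a double bond, C10-C9 drops to a single bond, C9-N7 rises to a double bond and N1-C5 drops to a double bond.

B: What is the step called, then?

A: The step drawn here, read from left to right, is a [1,6] shift of hydrogen from a methyl group, cis to the dipole on the far carbon of the vinyl group, to the nitrile carbon of an N-vinyl nitrile imine, giving an azine. This shift is one of two rival steps of this nitrile imine, and this calculation does not show it to beat the other, ring closure to a 4H-pyrazole.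

B: Where do the geometries come from?

A: The saddle point and the minima on both sides were optimised at B3LYP-D3(BJ)/def2-SVP, and every other level is a single point on those geometries.

B: How high is the barrier at that level, and what does each other level do to it?

A: Take the shifts ahead of the barriers themselves. For the energies, unless the sentence names something else, read every energy as electronic energy at B3LYP-D3(BJ)/def2-SVP in the gas phase and every barrier as measured from the reactant at its lowest located minimum.

B: What does the dispersion term do?

A: At B3LYP-D3(BJ)/def2-SVP, in electronic energy, the D3(BJ) dispersion term lowers the barrier, counted from the reactant at its lowest located minimum, by 1.6 kcal/mol.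

B: And a change of basis set alone?

A: In electronic energy in the gas phase, the change from B3LYP-D3(BJ)/def2-SVP to B3LYP-D3(BJ)/def2-TZVP//B3LYP-D3(BJ)/def2-SVP moves the barrier, counted from the reactant at its lowest located minimum, by 0.6 kcal/mol: the two values count as about the same.

B: What of M06-2X/6-31G(d)?

A: In electronic energy in the gas phase, the change from B3LYP-D3(BJ)/def2-SVP to M06-2X/6-31G(d)//B3LYP-D3(BJ)/def2-SVP raises the barrier, counted from the reactant at its lowest located minimum, by 2.2 kcal/mol.

B: And PBE0-D3(BJ)/def2-SVP?

A: In electronic energy in the gas phase, the change from B3LYP-D3(BJ)/def2-SVP to PBE0-D3(BJ)/def2-SVP//B3LYP-D3(BJ)/def2-SVP moves the barrier, counted from the reactant at its lowest located minimum, by 0.9 kcal/mol: the two values count as about the same.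

B: And ωB97M-V/def2-TZVP?

A: In electronic energy in the gas phase, the change from B3LYP-D3(BJ)/def2-SVP to ωB97M-V/def2-TZVP//B3LYP-D3(BJ)/def2-SVP raises the barrier, counted from the reactant at its lowest located minimum, by 1.9 kcal/mol.

B: Now the barriers themselves, level by level?

A: Level after level on the same structures (the saddle point and the minima on both sides, from B3LYP-D3(BJ)/def2-SVP), the barrier in electronic energy above the reactant at its lowest located minimum in the gas phase reads 21.8 kcal/mol at B3LYP-D3(BJ)/def2-SVP, 23.4 kcal/mol at B3LYP/def2-SVP, 22.4 kcal/mol at B3LYP-D3(BJ)/def2-TZVP, 24.0 kcal/mol at M06-2X/6-31G(d), 20.9 kcal/mol at PBE0-D3(BJ)/def2-SVP and 23.7 kcal/mol at ωB97M-V/def2-TZVP.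

B: Which energy separates the two ends of the step?

A: The step comes with a reaction energy of -19.7 kcal/mol in electronic energy between the reactant and the product, each at its lowest located minimum at B3LYP-D3(BJ)/def2-SVP in the gas phase. Next stands a reaction energy of -18.9 kcal/mol in electronic energy between the reactant and the product, each at its lowest located minimum at B3LYP/def2-SVP//B3LYP-D3(BJ)/def2-SVP in the gas phase.

B: And the remaining levels?

A: The calculation adds a reaction energy of -20.5 kcal/mol in electronic energy between the reactant and the product, each at its lowest located minimum at B3LYP-D3(BJ)/def2-TZVP//B3LYP-D3(BJ)/def2-SVP in the gas phase. Then comes a reaction energy of -23.2 kcal/mol in electronic energy between the reactant and the product, each at its lowest located minimum at M06-2X/6-31G(d)//B3LYP-D3(BJ)/def2-SVP in the gas phase. The last two are a reaction energy of -18.6 kcal/mol in electronic energy between the reactant and the product, each at its lowest located minimum at PBE0-D3(BJ)/def2-SVP//B3LYP-D3(BJ)/def2-SVP in the gas phase and a reaction energy of -25.1 kcal/mol in electronic energy between the reactant and the product, each at its lowest located minimum at ωB97M-V/def2-TZVP//B3LYP-D3(BJ)/def2-SVP in the gas phase.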